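The bonds at stake in `CC(C)(C)O[C@@H:1]1[C:6](=O)[CH:4]=[C:5]1C(F)(F)F>>CC(C)(C)O/[CH:1]=[C:5](\C(F)(F)F)[CH:4]=[C:6]=O` are four: C6-C1, C6-C4, C5-C1 and C4-C5. C6-C1 breaks, and no new bond forms between atoms that were apart. C5-C1 rises to a double bond, C6-C4 rises to a double bond, and C4-C5 drops to a single bond. In the reactant, a four-membered ring carries a carbonyl group, a tert-butoxy group and a trifluoromethyl group. C1 bears the tert-butoxy group, C5 bears the trifluoromethyl group, and C6 is the carbonyl carbon. In the product the atoms form an open chain, running from C1 through C5 and C4 to C6, which keeps its oxygen. The step drawn here, read from left to right, is an electrocyclic ring opening of a cyclobutenone to a vinylketene.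

How high is the barrier of this step? Does its height stay the same from one kind of energy to the next? From which point on the path is it counted? To answer in numbers, a convention comes first: the level is ωB97M-V/def2-TZVP//B3LYP-D3(BJ)/def2-SVP in the gas phase and the energies are given in electronic energy, unless something else is named; a barrier is counted from the reactant at its lowest located minimum. For the bare saddle point, the calculation gives a barrier in electronic energy above the reactant at its lowest located minimum at ωB97M-V/def2-TZVP//B3LYP-D3(BJ)/def2-SVP in the gas phase that comes to 23.3 kcal/mol.

Zero-point energy is the energy that the vibrations of a molecule keep in their lowest quantum level. With this term included, the step has a barrier in electronic energy with zero-point energy above the reactant at its lowest located minimum at ωB97M-V/def2-TZVP//B3LYP-D3(BJ)/def2-SVP in the gas phase that comes to 21.6 kcal/mol. Going from electronic energy to electronic energy with zero-point energy at B3LYP-D3(BJ)/def2-SVP in the gas phase lowers the barrier, counted from the reactant at its lowest located minimum, by 1.7 kcal/mol. Enthalpy is the next kind, and here the step shows a barrier in enthalpy above the reactant at its lowest located minimum at ωB97M-V/def2-TZVP//B3LYP-D3(BJ)/def2-SVP in the gas phase that comes to 21.7 kcal/mol. Free energy follows, with a barrier in free energy (harmonic, 1 atm) above the reactant at its lowest located minimum at ωB97M-V/def2-TZVP//B3LYP-D3(BJ)/def2-SVP in the gas phase that comes to 21.7 kcal/mol. Going from electronic energy to free energy (harmonic, 1 atm) at B3LYP-D3(BJ)/def2-SVP in the gas phase lowers the barrier, counted from the reactant at its lowest located minimum, by 1.6 kcal/mol.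

What happens to this figure when the low modes are treated differently? The computed result is a barrier in free energy (low modes after Grimme, 1 atm) above the reactant at its lowest located minimum at ωB97M-V/def2-TZVP//B3LYP-D3(BJ)/def2-SVP in the gas phase that comes to 21.7 kcal/mol. And the standard state? In the harmonic treatment, the change of standard state leads to a barrier in free energy (harmonic, 1 M) above the reactant at its lowest located minimum at ωB97M-V/def2-TZVP//B3LYP-D3(BJ)/def2-SVP in the gas phase that comes to 21.7 kcal/mol. With both changes in place, the step has a barrier in free energy (low modes after Grimme, 1 M) above the reactant at its lowest located minimum at ωB97M-V/def2-TZVP//B3LYP-D3(BJ)/def2-SVP in the gas phase that comes to 21.7 kcal/mol.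

The question of the starting point remains. The reactant is one molecule, with no partner to be separated from. The minimum at the reactant end of the path is a starting point of its own, and the count from there gives a barrier in electronic energy above the minimum at the reactant end of the path at ωB97M-V/def2-TZVP//B3LYP-D3(BJ)/def2-SVP in the gas phase that comes to 23.3 kcal/mol.

Where does the step lead? The step has a -5.0 kcal/mol reaction energy in electronic energy between the minima at the two ends of the path at ωB97M-V/def2-TZVP//B3LYP-D3(BJ)/def2-SVP in the gas phase. The path shows a -8.3 kcal/mol reaction energy in electronic energy between the minima at the two ends of the path at B3LYP-D3(BJ)/def2-SVP in the gas phase.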